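The bonds to settle in `C[SiH:7](C)[C:3](c1ccc(C(F)(F)F)cc1)=[O:9]>>C[SiH:7](C)[O:9][C:3]c1ccc(C(F)(F)F)cc1` are Si7-O9, which forms, and Si7-C3, which breaks. As drawn, from left to right, this step is a 1,2-shift of silicon from carbon to oxygen in an acylsilane. The reactant is that acylsilane: C3 is a carbonyl carbon, double-bonded to O9, and its two further neighbours are Si7 and a benzene ring. Si7 carries two methyl groups and one hydrogen, and its fourth bond is the one to C3. The benzene ring has six carbons, is joined to C3 through one of them, and carries a trifluoromethyl group on the carbon para to that point of attachment. O9 is bonded to C3 alone in the reactant. In the product O9 has two single bonds, one to C3 and one to Si7, and C3-O9 drops to a single bond. The chain of reacting atoms reads Si7, C3, O9 in the reactant and Si7, O9, C3 in the product. The product is a carbene: C3 has two bonds as drawn, one to O9 and one to the benzene ring, and carries no formal charge. As its zero a barrier has the reactant at its lowest located minimum; barriers are told in electronic energy, at B3LYP-D3(BJ)/def2-SVP; nothing was optimised in a solvent model: the gas-phase geometries are kept, and the energy in such a model is computed on them as they are. For this step the calculation gives a barrier of 36.6 kcal/mol in the gas phase and of 37.9 kcal/mol in a conductor-like polarizable continuum model of acetonitrile; that makes a shift of +1.3 kcal/mol. Looking at all 105 counted steps of this class, the shift of the barrier has +1.0 kcal/mol as its median and +0.2 kcal/mol to +1.7 kcal/mol as the span of eight in ten; this step belongs to those counted and lies within that span. For a further step that belongs to this class, the barrier in the conductor-like model of acetonitrile is estimated as the one in the gas phase plus 1.0 kcal/mol, plus or minus 0.8 kcal/mol, the farthest that the span runs from its median; the margin tells how well the one medium's barrier can stand in for the other's, nothing on the continuum model's accuracy; with 0.8 kcal/mol of margin on 1.0 kcal/mol, eight cases of ten share the sign of the shift, while its size runs from +0.2 kcal/mol to +1.7 kcal/mol. Carried out on this step, the rule gives 36.6 kcal/mol plus 1.0 kcal/mol, that is 37.6 kcal/mol, beside 37.9 kcal/mol computed in the conductor-like model of acetonitrile; the two lie 0.3 kcal/mol apart, inside the margin; the barrier in the gas phase, left as it is, lies 1.3 kcal/mol from the value computed in the conductor-like model of acetonitrile.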